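Student: When somebody quotes "the barrier" of this cycloaddition, which number do they mean?

Tutor: Let us begin with the structures. In `COC(=O)[C:7]1=[CH:1][CH:3]=[CH:8]C1` the ester group sits on C7, one end of the diene that runs from C7 through C1 and C3 to C8, and a ring methylene joins C7 and C8. In `C[N:2]=[CH2:6]` N2 carries a methyl group and C6 is an unsubstituted methylene end. The product `COC(=O)[C@:7]12C[C@H:8]([CH:3]=[CH:1]1)[CH2:6][N:2]2C` has two new bonds: C8-C6 forms and C7-N2 forms. C3-C1 rises to a double bond, while C8-C3, C1-C7 and C6-N2 each drop to a single bond. The reacting atoms form a ring of six at the saddle point, in the exo arrangement, with the ester carbonyl group s-trans to the C1-C7 double bond.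

A forecaster who saw only these structures thought the imine a weak partner, neither strongly electron-poor nor strongly electron-rich. The forecaster reasoned that the ester group would help N2 attack C7 (a mistake, as the ester makes the far end of the diene, C8, the electrophilic one), but that C7 would be hard to reach since it becomes a fully substituted carbon. It therefore expected a barrier somewhat above that of a plain alkene with cyclopentadiene. For the reaction energy the forecaster argued that turning two pi bonds into two sigma bonds should release much energy. It expected part of that to be given back by the bicyclic frame and by the lost conjugation of ester and diene.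

Now a convention is needed: the level is ωB97M-V/def2-TZVP//B3LYP-D3(BJ)/def2-SVP in the gas phase and the energies are given in electronic energy, unless something else is named; a barrier is counted from the separated molecules. For the saddle point the calculation gives a 26.6 kcal/mol barrier in electronic energy above the separated molecules at ωB97M-V/def2-TZVP//B3LYP-D3(BJ)/def2-SVP in the gas phase. On the height of the climb: the blind forecast of 21.0 kcal/mol for the barrier in electronic energy above the separated molecules at ωB97M-V/def2-TZVP//B3LYP-D3(BJ)/def2-SVP in the gas phase was 5.6 kcal/mol too low. The product side comes with a reaction energy of -16.4 kcal/mol in electronic energy between the separate, relaxed molecules of the two sides at ωB97M-V/def2-TZVP//B3LYP-D3(BJ)/def2-SVP in the gas phase. The blind forecast of -25.0 kcal/mol for the reaction energy in electronic energy between the separate, relaxed molecules of the two sides at ωB97M-V/def2-TZVP//B3LYP-D3(BJ)/def2-SVP in the gas phase was 8.6 kcal/mol too low.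

Next, the kind of energy. Zero-point energy is the vibrational energy that a molecule keeps even in its lowest vibrational state. With it included one finds a 28.7 kcal/mol barrier in electronic energy with zero-point energy above the separated molecules at ωB97M-V/def2-TZVP//B3LYP-D3(BJ)/def2-SVP in the gas phase. The thermal terms then lead to a 27.7 kcal/mol barrier in enthalpy above the separated molecules at ωB97M-V/def2-TZVP//B3LYP-D3(BJ)/def2-SVP in the gas phase. The next kind is a 41.7 kcal/mol barrier in free energy (harmonic, 1 atm) above the separated molecules at ωB97M-V/def2-TZVP//B3LYP-D3(BJ)/def2-SVP in the gas phase. Treating the low modes differently yields a 41.9 kcal/mol barrier in free energy (low modes after Grimme, 1 atm) above the separated molecules at ωB97M-V/def2-TZVP//B3LYP-D3(BJ)/def2-SVP in the gas phase. With the other standard state the same saddle point has a 40.0 kcal/mol barrier in free energy (low modes after Grimme, 1 M) above the separated molecules at ωB97M-V/def2-TZVP//B3LYP-D3(BJ)/def2-SVP in the gas phase.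

Then the level of theory: on the geometries optimised at B3LYP-D3(BJ)/def2-SVP, the saddle point's and those of the minima on both sides, the barrier in electronic energy above the separated molecules in the gas phase comes to 21.0 kcal/mol at B3LYP-D3(BJ)/def2-SVP, 25.0 kcal/mol at M06-2X/6-311+G(d,p), 27.8 kcal/mol at ωB97X-D/def2-TZVP and 26.6 kcal/mol at ωB97M-V/def2-TZVP. Against the geometry's own level, in electronic energy in the gas phase, the change from B3LYP-D3(BJ)/def2-SVP to ωB97X-D/def2-TZVP//B3LYP-D3(BJ)/def2-SVP raises the barrier, counted from the separated molecules, by 6.8 kcal/mol. Likewise, in electronic energy in the gas phase, the change from B3LYP-D3(BJ)/def2-SVP to M06-2X/6-311+G(d,p)//B3LYP-D3(BJ)/def2-SVP raises the barrier, counted from the separated molecules, by 4.0 kcal/mol.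

The medium comes at the end. For acetonitrile, going from the gas phase to the SMD (solvation model based on density) continuum model of acetonitrile at B3LYP-D3(BJ)/def2-SVP, in electronic energy, moves the barrier, counted from the separated molecules, by 0.3 kcal/mol, which counts as about the same. For toluene, going from the gas phase to the SMD (solvation model based on density) continuum model of toluene at B3LYP-D3(BJ)/def2-SVP, in electronic energy, moves the barrier, counted from the separated molecules, by 0.7 kcal/mol, which counts as about the same.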